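The structures come first: `[c:4]1(nc2c(nccn2)c(NC(C)C)c1-c1c(cc(cc1F)F)F)[Cl:5].c1[n-:9]ccc1>>c1cc[n:9](-[c:4]2c(-c3c(cc(cc3F)F)F)c(c3nccnc3n2)NC(C)C)c1.[Cl-:5]`. The forecaster reasoned that N9 of the pyrrolide would attack C4 and that chloride would leave in one event with a single saddle point. It argued that the ring nitrogen next to C4 should activate that carbon. The forecaster reasoned that the fused pyrazine ring could spread negative charge further. The trifluorophenyl group was thought to withdraw some electron density. The ortho fluorines were thought to add only a small penalty to the approach to C4. The isopropylamino group was thought to donate electron density and deactivate the ring slightly. The forecaster judged pyrrolide a delocalised and fairly weak anionic nucleophile that should meet some barrier. The forecaster reasoned that chloride would be a good leaving group and that the anion would be bare in the gas phase. The forecaster expected the associated partners to lose some of their attraction at the transition state. It expected the ring to give up part of its electronic stabilisation as well. It reasoned that the free-energy correction should be small because the partners would be associated from the outset. The forecaster inferred a definite height for the barrier from these points. It reasoned that a stabilised nucleophile and a good leaving group should give a compact saddle point with both bonds partly formed. The forecaster expected C4-Cl5 to be stretched well beyond its normal length and C4-N9 to remain longer than in the product.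

What happens here is an attack of an anionic nucleophile on an aromatic carbon that carries a halogen. Behind both energies and geometries stands a neural network potential named OrbMol v2. The zero is the complex of the two partners, in gas-phase free energy (298 K, 1 atm, Grimme's treatment of low modes). For the step as a whole the computation gives a -47.7 kcal/mol reaction energy between the minima at either end, where the products remain together as one complex. This step has a barrier that comes to 3.7 kcal/mol, and the blind forecast of 10.0 kcal/mol for the barrier was 6.3 kcal/mol too high. GFN2-xTB supplied both the charges and the Wiberg bond orders. The substrate has taken up electron density at the saddle point, and the pyrrolide has given up electron density at the transition state. The product carries a C4-N9 distance of 1.43 Å at the product end of the path. For the forming bond the transition state carries a bond order of 0.29 for C4-N9 at the saddle. The computed structure has C4-N9 at 2.18 Å in the transition state, and the forecast of 1.90 Å for C4-N9 lay 0.28 Å too short. The reactant shows C4-Cl5 of length 1.73 Å at the path's start. For the breaking bond the saddle point carries a bond order of 0.94 for C4-Cl5 at the transition state. The same structure has C4-Cl5 of length 1.77 Å at the saddle, and the forecast of 2.05 Å for C4-Cl5 ended up 0.28 Å too long. Only one starting arrangement and conformer of the partners was followed. The potential was trained to match ωB97M-V with def2-TZVPD. The energy of the saddle point was lowered by three tenths of a kcal/mol, a correction fitted to DFT on similar steps.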